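Begin with what sits on the reacting atoms, and read it straight off the reaction as drawn: `CC[N+:7](=[CH2:2])[O-:9].C[C:5]([N+](=O)[O-])=[CH2:6]>>CC[N:7]1[CH2:2][CH2:6][C@:5](C)([N+](=O)[O-])[O:9]1`. The step drawn here, read from left to right, is a 1,3-dipolar cycloaddition of a nitrone to an alkene. What does the nitrone carry? Its nitrogen, N7, bears an ethyl group and a formal positive charge. O9 is bonded to N7 and bears a formal negative charge. C2, at the other end of the double bond from N7, is a methylene end with two hydrogens. And the alkene? Its two carbons differ. C6 is a methylene end, again with two hydrogens and no other group. C5 carries a methyl group and a nitro group, so it holds no hydrogen at all.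

Which bonds change? Two bonds form, and each joins one end of the nitrone to one end of the alkene. C2-C6 forms between the two methylene ends. O9-C5 forms between the oxygen of the nitrone and the carbon that carries the methyl and nitro groups. C2-N7 drops to a single bond, and C6-C5 drops to a single bond.

Which atoms take part at the saddle point? N7, C2 and O9 come from the nitrone, C5 and C6 from the alkene, and these reacting atoms form a ring of five atoms there, with an endo shape.

What is new in the product? A five-membered ring of one nitrogen, one oxygen and three carbons, closed by the two new bonds. N7 and O9 carry no formal charge, C2 and C6 are adjacent ring methylene groups, and C5 bears the methyl group, the nitro group, O9 and C6, drawn as a stereocentre of one configuration.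

Counted from the complex of the two partners: electronic energies, gas phase, geometries from B3LYP-D3(BJ)/def2-SVP throughout. A complex of the two molecules lies 11.0 kcal/mol below them at B3LYP-D3(BJ)/def2-SVP, and the saddle point 1.9 kcal/mol below them: counted from the separated molecules the barrier would be negative, so the barriers here count from the complex. The depth of the complex is no sharp number here: in a double-zeta basis close partners borrow each other's basis functions, and that lowers both the complex and the transition state by a few kcal/mol against the separated molecules. This step's barrier is 9.1 kcal/mol at B3LYP-D3(BJ)/def2-SVP and 12.1 kcal/mol at B3LYP-D3(BJ)/def2-TZVP: it moves by +3.0 kcal/mol. Eight of ten of the 386 steps of its class computed alike show a move between +1.7 kcal/mol and +3.1 kcal/mol, with a median of +2.5 kcal/mol: this step lies inside that span. The barrier at B3LYP-D3(BJ)/def2-SVP with the class's median added came within 0.8 kcal/mol of the barrier at B3LYP-D3(BJ)/def2-TZVP in eight of ten or more of these steps: allow for as much on a next step of the class. On this step itself 9.1 kcal/mol with the median added gives 11.6 kcal/mol, 0.5 kcal/mol from the 12.1 kcal/mol at B3LYP-D3(BJ)/def2-TZVP: within that allowance; without the median added the miss is 3.0 kcal/mol; this step is one of the 386 steps counted.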